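Let us look at what sits on the reacting atoms. In `N[CH:1]([OH:5])[CH3:3]` the carbon C1 carries an amino group, a hydrogen, the hydroxyl oxygen O5 with its hydrogen H5, and the methyl carbon C3. In `CC[C:4]#[CH:6]` the alkyne carbon C4 bears an ethyl group, and C6 carries only a hydrogen. The products are `N[CH:1]=[O:5]` and `CC[C:4](=[CH2:6])[CH3:3]`. Reading one side against the other, H5-C6 forms and C3-C4 forms, while O5-H5 breaks and C1-C3 breaks. In the drawings C1-O5 rises to a double bond and C4-C6 drops to a double bond. The reacting atoms make a ring of six atoms at the transition state.

What would one say with only the drawings? The forecaster reasoned that a saturated methyl carbon has no lone pair or pi system to support two partial bonds at once. It also thought the internal alkyne carbon would be poorly set up to accept an alkyl group. It therefore expected a barrier above that of an ordinary hydrogen-transfer ene step. The forecaster argued that the hydrogen is light and that the hydroxyl oxygen should be a good proton donor toward the alkyne carbon. It thus expected O5-H5 to be strongly stretched at the saddle point, and it expected C3-C4 to be long there. The forecaster concluded that O5-H5 would be further along than C3-C4.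

The RGD1 data set reports no path followed from this saddle point at a DFT level; it assigned the saddle point to this reaction with a trained classifier. The saddle point and the energies are the set's: electronic energies at B3LYP-D3/TZVP in the gas phase, each side as the set optimised it, each molecule on its own. Ours, at B3LYP-D3(BJ)/def2-SVP on the set's geometries, are the bond orders (Wiberg, IAO basis) and the IAO charges.

We turn to the four distances in the six-membered ring, where the optimised structure has H5-C6 at 1.51 Å and C3-C4 at 2.28 Å and O5-H5 at 1.10 Å and C1-C3 at 2.20 Å at the transition state. For the new carbon-carbon contact, the forecast of 2.15 Å for C3-C4 is 0.13 Å shorter than the calculated value and counts as a hit. The forecast of 1.30 Å for O5-H5 is 0.20 Å longer than the calculated value.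

How far has each bond come? On the breaking pair: C1-C3 has made 58% of its change in bond order, and O5-H5 has made 36% of its change in bond order. For the forming pair, C3-C4 has made 34% of its change in bond order, and H5-C6 has made 31% of its change in bond order. Between the two bonds of the methyl carbon, C1-C3 is further along than C3-C4 at the transition state. Setting the hydroxyl bond against the new carbon-carbon bond: the blind forecast that O5-H5 would be further along than C3-C4 at the transition state stays open: the calculation does not settle it. Over the whole ring, on average the four forming and breaking bonds stand at 40% of their change in bond order at the transition state, and the saddle point is early.

How high is the climb? The calculation finds a 72.4 kcal/mol barrier above the separate reactants. As to that height, the blind forecast of 58.0 kcal/mol for the barrier lies 14.4 kcal/mol under the calculated value. Comparing the two sides, we have a -40.2 kcal/mol reaction energy. The way back then faces a 112.7 kcal/mol reverse barrier above the separate products.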